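`Clc1cccc(CNc2ccc([CH:4]=[O:5])nc2)c1.[RuH:3]<-1<-2<-3<-4<-5<-6([O]CC[NH:1]6C)<-[cH]6[cH]5[cH]4[cH]1[cH]2[cH]36`

Next to Ru3 sit the hydride H3 and the nitrogen N1, which holds the proton H1 and a methyl group, and the partner for this pair is an aldehyde, C4-O5, on a pyridine ring that also bears a chlorobenzylamino group: `Clc1cccc(CNc2ccc([CH:4]=[O:5])nc2)c1.[RuH:3]<-1<-2<-3<-4<-5<-6([O]CC[NH:1]6C)<-[cH]6[cH]5[cH]4[cH]1[cH]2[cH]36>>Clc1cccc(CNc2ccc([CH2:4][OH:5])nc2)c1.[Ru:3]<-1<-2<-3<-4<-56([O]CC[N:1]6C)<-[cH]6[cH]1[cH]5[cH]2[cH]4[cH]63`. The ligands on Ru3 at the start include benzene and an amino alkoxide. As drawn, the step is a transfer of two hydrogens, one from ruthenium and one from nitrogen, to a carbonyl group. As the drawing has it, C4-H3 and O5-H1 form while Ru3-H3 and N1-H1 break. The aldehyde ends as a primary alcohol on the pyridine ring, and the metal ends as a ruthenium amido complex. The chlorobenzylamino group carries through the step unchanged, and the metal keeps its ring ligand and its chelate. The origin of both geometries and energies is a neural network potential, OrbMol v2. The drawing leaves several things open. Do the partners stay together along the way? Which way round does the aldehyde partner approach the metal? Do H3 and H1 travel as one event, or does H3 go first? How far does each hydrogen get at the top? And what does the passage cost? Take the shape first. The two drawn molecules lie together as a single complex at the start and at the end. No bond lengths are given for the start and the end, as too few were checked. The geometry on offer belongs to the top. On the hydride side, at the top C4-H3 measures 1.22 Å, and Ru3-H3 stands at 1.96 Å at the top. On the proton side, at the top N1-H1 is 1.12 Å, and O5-H1 reads 1.42 Å at the top. Along each path, at the top the angle Ru3-H3-C4 comes to 146°, and at the top the angle N1-H1-O5 comes to 170°. Among the heavier atoms, Ru3-N1 reads 2.11 Å at the top, and at the top O5-C4 measures 1.32 Å. Read together, the hydride still bridges metal and carbon at the saddle point, nearer to carbon, while the proton is on the move. The aromatic ring on C4 faces the ring ligand of Ru3, and the opposite arrangement was not computed. As for the order of events, a stop on the way, at an ion pair in which only the hydride has moved, is not ruled out by this method, and it would mean a second saddle point. Now the energies. OrbMol v2 aims to copy ωB97M-V/def2-TZVPD, and a small network trained at that level on like steps corrected its electronic energies. Zero-point energy is left out of the electronic energies, while a hydrogen moves in this step. Gas-phase electronic energy is meant, measured from the first minimum. The way up presents an activation barrier of 10.6 kcal/mol. One conformer and arrangement of the partners was followed, and a lower one is not ruled out. Over the whole passage, the step ends 2.6 kcal/mol below its start.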